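`CC(C)([N+](=O)[O-])[C:8]#[CH:3].C[S:7][OH:5]>>CC(C)([N+](=O)[O-])/[CH:8]=[CH:3]/[S@@:7](C)=[O:5]`

`CCC(C)(C)[C:8]#[CH:3].C[S:7][OH:5]>>CCC(C)(C)/[CH:8]=[CH:3]/[S@:7](C)=[O:5]`

As drawn, from left to right, either reaction is a syn addition of a sulfenic acid to an alkyne over five centres, giving the vinyl sulfoxide.

Single change between the two: the nitro member has a nitro group where the ethyl member has an ethyl group, and every other atom is the same. Both alkynes are terminal. C3 is the end carbon and carries the alkyne's hydrogen. C8 is the inner carbon, bonded to a carbon that holds two methyl groups plus the changed group. That puts the changed group next to a reacting atom, on the neighbour of C8. The nitro nitrogen is drawn with a formal positive charge and one of its oxygens with a formal negative charge; the ethyl group is drawn uncharged.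

The partner is the same sulfenic acid in both: a methyl group on S7, S7 bonded to O5, O5 bonded to H5. Two bonds form and one breaks: C8-H5 forms, C3-S7 forms, O5-H5 breaks. C8-C3 is drawn triple in the alkyne and double in the product. O5 stays on S7 and becomes the sulfoxide oxygen, with S7-O5 going from single to double. Each product is a vinyl sulfoxide with S7 on C3 and the former H5 on C8, and the drawing puts S7 trans to the carbon bearing the changed group.

Either member's barrier starts from the separated molecules; which barrier is the lower is said only for gaps over 1.0 kcal/mol; all barriers here are electronic energies in the gas phase; one set of geometries, from B3LYP-D3(BJ)/def2-SVP, serves both levels.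

For the nitro member the barrier at M06-2X/def2-TZVP is 11.1 kcal/mol, for the ethyl member it is 16.1 kcal/mol: the nitro member has the lower barrier, by 5.0 kcal/mol.

The barriers at ωB97M-V/def2-TZVP are 10.6 kcal/mol for the nitro member and 15.3 kcal/mol for the ethyl member; the gap is 4.7 kcal/mol, and the lower barrier is the nitro member's.

Set against M06-2X/def2-TZVP, ωB97M-V/def2-TZVP moves the nitro member's barrier by -0.5 kcal/mol and the ethyl member's by -0.8 kcal/mol; with its sign, as the ethyl member's barrier less the nitro member's, the gap reads +5.0 kcal/mol and then +4.7 kcal/mol: a move of 0.3 kcal/mol.

Across 217 counted pairs of 172 reactions in this class, a barrier's move has a median size of 0.7 kcal/mol, a gap's move one of 0.2 kcal/mol, and eight of ten gaps move by no more than 0.4 kcal/mol; counted over the 104 pairs whose gap is called at M06-2X/def2-TZVP: the same order at ωB97M-V/def2-TZVP in 95, the other order in none, too close to call in 9; this pair is one of those counted.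

Turning to a further pair of the class, the gap at ωB97M-V/def2-TZVP is estimated as the gap at M06-2X/def2-TZVP, plus or minus 0.4 kcal/mol in eight cases of ten; against a gap's 0.2 kcal/mol, a barrier's own median move is 0.7 kcal/mol: twice as much or more; these numbers leave aside how near either level comes to the truth.

For this pair the gap's move is 0.3 kcal/mol: within the 0.4 kcal/mol that covers eight cases of ten; the order of the two holds, with the nitro member the lower at M06-2X/def2-TZVP as at ωB97M-V/def2-TZVP.

How often such an estimate holds was counted on some computed cases of the class; for further cases it may hold less often.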